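The forecaster's first thought would be that this ring should lose sulfur dioxide and open into a conjugated diene. Let us put the reactant on the board: `O=[S:7]1(=O)[CH2:2][CH:3]=[CH:5][C@H:1]1c1ccccn1`. It is a five-membered ring. S7 carries two oxygens and is joined to C2, a methylene carbon, and to C1, which bears the pyridyl group. C3 and C5 stand between those two carbons, joined by the double bond of the ring. Reading across to the products, C2-S7 and C1-S7 break, C2-C3 and C5-C1 each rise to a double bond, and C3-C5 drops to a single bond. What comes away is sulfur dioxide and the diene `C=C/C=C/c1ccccn1`.

Now the forecaster's reasoning. The forecaster reasoned that the two breaking bonds need not stretch equally. It reasoned that the pyridyl ring on C1 should take up the character developing at that carbon as C1-S7 lengthens. The methylene carbon C2 would get no such help. The forecaster expected C1-S7 to be stretched considerably more than C2-S7. Both bonds should be long at the transition state, and neither should be gone, with that transition state standing central on the path. The forecaster also reasoned that conjugation with the pyridyl ring should bring the barrier below that of the unsubstituted ring.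

Let us turn to the calculation and begin with the ring itself, where the optimised structure has a C2-S7 distance of 1.84 Å at the reactant end of the path and a C1-S7 distance of 1.87 Å. We move up to the saddle point and take one bond at a time, and here the calculation has a C2-S7 distance of 2.20 Å at the transition state. The forecast of 2.30 Å for C2-S7 came out 0.10 Å too long, which counts as a hit. The other bond comes out with a C1-S7 distance of 2.41 Å. The forecast of 2.52 Å for C1-S7 came out 0.11 Å too long, which counts as a hit.

Lengths alone leave open how far each bond has come, so we need a measure for that: charges are IAO charges and bond orders are Wiberg bond orders in the IAO basis, at B3LYP-D3(BJ)/def2-SVP. The saddle point shows C2-S7 with a bond order of 0.42 at the transition state and C1-S7 with a bond order of 0.28. C2-S7 stands at 45% of its change in bond order, and C1-S7 stands at 63% of its change in bond order. On average the two breaking bonds stand at 54% of their change in bond order. The blind forecast that the transition state would be central holds: the transition state is central. C1-S7 is further along than C2-S7 at the transition state, and the structure has a synchronicity of 0.83 at the transition state. Along the carbon chain we find C2-C3 with a bond order of 1.32 at the transition state, C5-C1 with a bond order of 1.33 and C3-C5 with a bond order of 1.54.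

Let us look at the motion across the top, where the structure has a single imaginary frequency of 289i cm-1. C2-S7 makes up 66% of the stretching of the two breaking bonds in the imaginary mode, and C1-S7 makes up 34% of the stretching of the two breaking bonds in the imaginary mode. The path runs in one stage.

The charges are next on the board, each pair read from the ring to the saddle point. For sulfur we write down a charge of 1.89 e on S7 at the reactant end of the path and a charge of 1.52 e on S7 at the transition state. The methylene end has a charge of -0.44 e on C2 at the reactant end of the path and a charge of -0.34 e on C2 at the transition state. The carbon with the pyridyl group has a charge of -0.30 e on C1 at the reactant end of the path and a charge of -0.17 e on C1 at the transition state.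

Now for the energies. Unless something else is named, an energy here is an electronic energy with zero-point energy at ωB97M-V/def2-TZVP on geometries from B3LYP-D3(BJ)/def2-SVP in the gas phase, and a barrier is counted from the reactant at its lowest located minimum. The step carries a reaction energy of 9.3 kcal/mol in electronic energy with zero-point energy between the separate, relaxed molecules of the two sides at ωB97M-V/def2-TZVP//B3LYP-D3(BJ)/def2-SVP in the gas phase. We can also ask what a surrounding medium does to the climb. Going from the gas phase to the SMD (solvation model based on density) continuum model of acetonitrile at B3LYP-D3(BJ)/def2-SVP, in electronic energy, moves the barrier, counted from the reactant at its lowest located minimum, by 0.6 kcal/mol, which counts as about the same. Going from the gas phase to the SMD (solvation model based on density) continuum model of toluene at B3LYP-D3(BJ)/def2-SVP, in electronic energy, moves the barrier, counted from the reactant at its lowest located minimum, by 0.0 kcal/mol, which counts as about the same. That leaves the height of the climb itself, which we write out across the functionals. With the saddle point and the minima on both sides kept as optimised at B3LYP-D3(BJ)/def2-SVP, the barrier in electronic energy with zero-point energy above the reactant at its lowest located minimum in the gas phase comes to 13.6 kcal/mol at B3LYP-D3(BJ)/def2-SVP, 24.4 kcal/mol at M06-2X/def2-TZVP, 22.3 kcal/mol at ωB97X-D/6-311+G(d,p), 26.0 kcal/mol at ωB97X-D/def2-TZVP and 27.1 kcal/mol at ωB97M-V/def2-TZVP. The blind forecast of 32.0 kcal/mol for the barrier in electronic energy with zero-point energy above the reactant at its lowest located minimum at ωB97M-V/def2-TZVP//B3LYP-D3(BJ)/def2-SVP in the gas phase came out 4.9 kcal/mol too high.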